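Start with the groups. The chain of three nitrogens is `C/[N:6]=[N+:7](\C)[N-:3]C(=O)C(F)(F)F`: N6 carries a methyl group and is double-bonded to N7, N7 carries a methyl group and the formal plus charge, and N3 carries the formal minus charge and a trifluoroacetyl group. So the two ends of the chain differ: one end nitrogen has a methyl group, the other has the trifluoroacetyl group. The other partner is the alkene `C/[CH:8]=[CH:1]/[N+](=O)[O-]`: C8 carries a methyl group, C1 carries the nitro group, each of these two carbons has one hydrogen, and a double bond joins them. Here too the two ends differ, with methyl on one and nitro on the other.

The reaction as drawn is `C/[N:6]=[N+:7](\C)[N-:3]C(=O)C(F)(F)F.C/[CH:8]=[CH:1]/[N+](=O)[O-]>>C[N:6]1[N:7](C)[N:3](C(=O)C(F)(F)F)[C@@H:1]([N+](=O)[O-])[C@@H:8]1C`. Reading the labels across the arrow, N6 ends up bonded to C8 and N3 ends up bonded to C1. So the methyl-bearing end nitrogen meets the methyl-bearing carbon, and the acylated nitrogen meets the nitro-bearing carbon. The new bond N6-C8 forms and the new bond N3-C1 forms in the same step. In that step N6-N7 drops to a single bond and C8-C1 drops to a single bond. The formal plus and minus of the nitrogen chain are gone in the drawn product, and N7 is a neutral nitrogen that keeps its methyl group. The product is a five-membered ring of three nitrogens in a row and two carbons. Both ring carbons are stereocentres as drawn. The saddle point between these structures has the exo shape.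

Each number in a solvent rests on single points at the gas-phase geometries, in electronic energy at B3LYP-D3(BJ)/def2-SVP, and is set against the gas phase; the barrier is counted from the complex of the two partners; up to 0.5 kcal/mol counts as about the same. For this exo saddle point the calculation gives a barrier of 26.4 kcal/mol in the gas phase. In acetonitrile the conductor-like model lowers the barrier by 4.2 kcal/mol and SMD lowers it by 4.2 kcal/mol. The trifluoroacetyl group stays on N3 from the reactant through to the product. In toluene the conductor-like model lowers the barrier by 2.0 kcal/mol and SMD lowers it by 1.8 kcal/mol. The nitro group stays on C1 and the methyl group stays on C8 throughout. Of the two solvents in the conductor-like model, acetonitrile gives the lower barrier, by 2.2 kcal/mol. The charges are IAO charges. The labelled atoms as drawn are N3, N6 and N7 of the nitrogen chain and C1 and C8 of the alkene, and at them N6-C8 and N3-C1 form while N6-N7 and C8-C1 drop to single bonds. The labelled atoms bear 0.24 e less charge, whatever its sign, at the transition state than at the reactant end of the path. In every 100 steps computed alike whose labelled atoms bear over 0.10 e less charge, signs aside, at the transition state, acetonitrile in the conductor-like model lowers the barrier in 31, raises it in 34 and leaves it about the same in 35: this step belongs to the 31 with the lower barrier; in SMD acetonitrile lowers this step's barrier.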